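`[H]/N=[CH:4]\[C@@H:8](O)[C:5](=O)[OH:3]`

The bonds of this step change in a ring of four reacting atoms at the saddle point, C4, C8, C5 and O3, and the reaction as drawn is `[H]/N=[CH:4]\[C@@H:8](O)[C:5](=O)[OH:3]>>O=[C:5]=[CH:8]O.[H]/N=[CH:4]\[OH:3]`. The class of this step gathers steps that start from one molecule, drawn from two public data sets and recomputed at one level, in each of which, as here, a carbon-oxygen bond forms, a carbon-carbon bond breaks, a carbon-oxygen bond breaks and a carbon-carbon single bond becomes a double bond. Membership goes by the changing bonds and by which of them share an atom, not by what else the molecule bears; the largest member has 10 non-hydrogen atoms.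

What is the starting molecule? `[H]/N=[CH:4]\[C@@H:8](O)[C:5](=O)[OH:3]` has a chain of three carbons. C5 is the carbon of a carboxylic acid group, with a carbonyl oxygen and the hydroxyl oxygen O3. C8, the middle carbon, bears a hydroxyl group and one hydrogen, and it is a stereocentre as drawn. C4, at the other end of the chain, bears one hydrogen and a double bond to a nitrogen that has a hydrogen of its own.

Which bonds change? The new bond is C4-O3, between the imine carbon and the hydroxyl oxygen of the acid group. C8-C4 breaks, which parts the middle carbon from the imine carbon. C5-O3 breaks as well, on the acid carbon. C8-C5 rises to a double bond.

What is new in the products? The step gives two molecules. `O=[C:5]=[CH:8]O` is a ketene, with the new double bond between C5 and C8, and C8 is no longer a stereocentre. `[H]/N=[CH:4]\[OH:3]` has O3 and its hydrogen on C4, beside the double bond to nitrogen.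

The two barriers are taken from the minimum at the reactant end of the path; one level serves throughout, B3LYP-D3(BJ)/def2-SVP, for geometries and harmonic frequencies too; free energies are for an ideal gas at 1 atm, 298.15 K; in this class one molecule passes through the saddle point. From electronic to Gibbs free energy a barrier adds three changes: zero-point energy, thermal enthalpy, and entropy times minus the temperature. This step has an electronic barrier of 80.4 kcal/mol; in free energy it stands at 77.5 kcal/mol: a correction of -2.9 kcal/mol. 325 of this class's steps give a median correction of -2.8 kcal/mol; their middle four fifths span -4.6 kcal/mol to -1.5 kcal/mol; the step told here lies inside that range. For a further step of the class: its electronic barrier less 2.8 kcal/mol, margin 1.8 kcal/mol: enough in at least four of five counted steps. Here: 77.6 kcal/mol with the median correction, 77.5 kcal/mol by the calculation: 0.1 kcal/mol apart, inside the margin.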